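`[H]/N=C\[CH:5]=[C:7](\[O:8]C)[NH2:9]`

What does the group on C5 change in the step `[H]/N=C\[CH:5]=[C:7](\[O:8]C)[NH2:9]>>[H]/N=C\[CH:5]([O:8]C)[C-:7]=[NH2+:9]` and in its counterpart `C=C/[CH:5]=[C:7](/[O:8]C)[NH2:9]>>C=C[CH:5]([O:8]C)[C-:7]=[NH2+:9]`? In both reactants C5 and C7 are joined by a double bond, and C7 carries an amino group and a methoxy group. In both steps the oxygen O8 moves from C7 to C5: C5-O8 forms and C7-O8 breaks. As drawn, C7-C5 drops to a single bond and C7-N9 rises to a double bond, and the product carries a formal negative charge on C7 and a formal positive charge on N9.

The two steps differ in one group only. The vinyl group ends in a methylene carbon; the iminomethyl (cis) group ends in a nitrogen that bears one hydrogen. Either group stands directly on C5, an atom that gains a bond, and one atom away from C7, the atom that gives up its bond to O8. How high is the barrier for each member? Where does each step end? And how long are the two carbon-oxygen bonds at the transition state, where C5, C7 and O8 form a ring of three atoms with N9 outside it?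

What follows is electronic energy at ωB97M-V/def2-TZVP on geometries from B3LYP-D3(BJ)/def2-SVP in the gas phase wherever nothing else is named, with each barrier counted from the minimum at the reactant end of the path. For the step as a whole, going from the vinyl member to the iminomethyl (cis) member raises the barrier in electronic energy above the minimum at the reactant end of the path at ωB97M-V/def2-TZVP//B3LYP-D3(BJ)/def2-SVP in the gas phase by 4.2 kcal/mol, from 93.9 kcal/mol to 98.1 kcal/mol. The end of the path comes next: the reaction energy in electronic energy between the minima at the two ends of the path at ωB97M-V/def2-TZVP//B3LYP-D3(BJ)/def2-SVP in the gas phase for the iminomethyl (cis) member, 41.8 kcal/mol, is lower than that for the vinyl member, 45.3 kcal/mol.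

On the position along the path, the transition state is central in both members. Bond orders are Wiberg bond orders in the IAO basis, at B3LYP-D3(BJ)/def2-SVP. The varied group stands on C5, the atom at which the new bond forms. The next bond to ask about is C5-O8. The two members are about the same in the C5-O8 distance, the share of its change in bond order that C5-O8 has made and the share of its change in bond order that C7-O8 has made, all at the transition state.

That leaves the bond that breaks at C7, one atom away from the group. Within the vinyl member, C5-O8 at the transition state of the vinyl member, 1.91 Å, is longer than C7-O8, 1.83 Å. Within the iminomethyl (cis) member, C5-O8 at the transition state of the iminomethyl (cis) member, 1.91 Å, and C7-O8, 1.92 Å, are about the same. Across the pair, C7-O8 at the transition state of the vinyl member, 1.83 Å, is shorter than that bond at the transition state of the iminomethyl (cis) member, 1.92 Å.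

Does the barrier go along with the C7-O8 distance at the transition state?

In this pair the lower barrier in electronic energy above the minimum at the reactant end of the path at ωB97M-V/def2-TZVP//B3LYP-D3(BJ)/def2-SVP in the gas phase goes with the shorter C7-O8 distance at the transition state.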